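How high is the barrier when a cobalt hydride hands its hydrogen to the alkene it holds? Here is the step, from alkene hydride complex to cobalt alkyl: `[CoH:4]<-1(<-[C-:3]#[O+])(<-[CH2:6]=[CH:2]1C[C@@H]1CC(C)=CC(N)=N1)(<-[P:1](c1ccccc1)(c1ccccc1)c1ccccc1)<-[C-]#[O+]>>[Co:4](<-[P:1](c1ccccc1)(c1ccccc1)c1ccccc1)(<-[C-:3]#[O+])([CH2:6][CH2:2]C[C@H]1N=C(C=C(C)C1)N)<-[C-]#[O+]`

The drawing shows an insertion of an alkene into a cobalt-hydrogen bond that gives the linear alkyl. Arrows in the drawing mark ligand atoms that lend electrons to the metal, and neighbouring carbons with arrows are held side-on as one unit. The source of the geometries and energies is OrbMol v2 (a neural network potential); OrbMol v2 was fitted to ωB97M-V/def2-TZVPD, and a small network taught at that level on similar steps corrected energies and geometries alike. At the start Co4 holds triphenylphosphine and two carbon monoxide ligands. P1 is the phosphorus of the phosphine, and C3 is the carbon of one carbon monoxide. Alongside these ligands Co4 carries H4 and the alkene C2-C6, which forms the end of an allyl group on a six-membered ring. That ring has one ring nitrogen, a methyl group and an amino group. It holds a carbon-carbon double bond next to the methyl group and a carbon-nitrogen double bond at the carbon with the amino group, and the drawing carries it through the step unchanged. In the final drawing C6 keeps its link to Co4, now as an ordinary bond. Which changes should we watch? C2-H4 forms and C2-C6 drops from a double to a single bond, while Co4-H4 and Co4-C2 turn into an agostic contact.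

The drawing leaves a few things open. Where does the phosphine sit relative to H4? At the start P1 stands opposite H4 on Co4, and at the end it still stands opposite H4. Must the alkene turn before H4 can move? At the start the alkene is already lined up with the bond from Co4 to H4. Does the metal let go of C2 and H4 once the alkyl has formed? Though it is not drawn, at the end H4 and C2 are still held by Co4, an agostic contact.

Now for the shape at the three points, starting with the atoms that move. Co4-H4 is 1.47 Å in the starting form, 1.49 Å at the top of the barrier and 1.61 Å in the final form. In the starting form Co4-C2 is 2.24 Å, at the top of the barrier 2.15 Å, in the final form 2.15 Å. At the top of the barrier C2-H4 is 1.62 Å, in the final form 1.24 Å. In the starting form C2-C6 is 1.36 Å, at the top of the barrier 1.40 Å, in the final form 1.47 Å. Next, the alkyl carbon. Co4-C6 is 2.08 Å at the top of the barrier and 1.98 Å in the final form, and the angle C6-Co4-H4 is 87° at the top of the barrier. The other ligands also take part. At the top of the barrier Co4-P1 comes to 2.16 Å; it is 2.19 Å in the starting form and 2.13 Å in the final form. Co4-C3 is 1.76 Å in the starting form, 1.78 Å at the top of the barrier and 1.81 Å in the final form.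

So what about the energies? The measure is gas-phase electronic energy, from the starting form. The hydrogen crosses a barrier that comes to 2.5 kcal/mol. The path began from one starting conformer. How does the end compare with the start? The end lies at 0.1 kcal/mol against the start, which counts as level.

What should we keep in mind when reading these figures? One barrier of the step, forward or back, lies near the method's error. Zero-point energy is not part of the electronic energies, while a hydrogen moves in this step. Which spin state was used? All three points were computed as singlets. How much of the chemistry around this step was covered? One arrangement of the ligands was computed, and no other reactive group of the molecule was tested. The calculation did not choose which carbon ends on cobalt; the drawing set it.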